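A: On seeing `C[C:6]1=[N:2][CH:4](C)[CH2:3]1`, the forecaster thought of the opening of a four-membered ring that holds an imine. The product is `C[C:6](/[N:2]=[CH:4]\C)=[CH2:3]`.

B: Read the drawn structures for me, please.

A: In the reactant C4-C3 is a ring single bond, and in the product C4-C3 breaks. C6-C3 rises to a double bond. C6-N2 drops to a single bond. C4-N2 rises to a double bond. The product is an open chain.

B: What did the forecaster make of the barrier?

A: The forecaster reasoned that the methyl group on C4 should help somewhat, since that carbon would take on partial radical or cationic flavour at the transition state. It reasoned that the methyl group on C6 should matter only slightly. The forecaster argued that the nitrogen should bring the barrier below that of an all-carbon ring, because the developing double bond to nitrogen would be strong.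

B: And the geometry?

A: The forecaster pictured the breaking bond as stretched beyond a normal single bond, though it expected the bond to be some distance short of fully broken. The forecaster judged that a product expected below the reactant and a bond of that stretch should mean a central transition state.

B: Then let us have the setting of the calculation.

The energies are electronic energies at B3LYP-D3/TZVP in the gas phase, each side as the set optimised it: the energies and the saddle point come from the RGD1 data set, which assigned the saddle point to this reaction with a trained classifier and reports no path followed from it at a DFT level. Ours are the bond orders (Wiberg, IAO basis) and the IAO charges, at B3LYP-D3(BJ)/def2-SVP on the set's geometries. The set lists the step the other way round, so the barrier at the set's level is counted from the set's energies of the saddle point and of the side told here as the reactant.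

A: The four reacting atoms form a ring of four at the saddle point, and the optimised structure has a C4-C3 distance of 2.17 Å at the transition state.

B: The verdict on that length?

A: For this distance, the forecast of 2.15 Å for C4-C3 came out 0.02 Å too short, which counts as a hit.

B: How do the bond orders stand in that one picture?

A: The breaking bond keeps a C4-C3 bond order of 0.55. Around the ring the analysis finds a C6-C3 bond order of 1.34, a C6-N2 bond order of 1.53 and a C4-N2 bond order of 1.35.

B: How far has the breaking bond changed?

A: As a share, C4-C3 has made 47% of its change in bond order. The blind forecast that the transition state would be central holds: the saddle point is central.

B: Now the energies, the two sides against each other to begin with.

A: The two sides differ by a reaction energy that comes to -4.7 kcal/mol. The back reaction faces a reverse barrier of 43.3 kcal/mol above the product.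

B: And the ring opening itself?

A: The calculation gives a barrier of 38.5 kcal/mol above the reactant.

B: Set against that number, the blind forecast of 33.0 kcal/mol for the barrier came out 5.5 kcal/mol too low.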